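A: The problem as it is set. Take the step `C[C:3](C)=[C:4](N)[N:2](N)[C:9](N)=O>>C[C:3](C)([C:9](N)=O)/[C:4](N)=[N:2]\N`. How high is the barrier, and where between the two sides does the saddle point stand? On the convention: energies are given in electronic energy at B3LYP-D3/TZVP in the gas phase, unless something else is named, and a barrier is counted from the reactant as the data set optimised it on its own.
The RGD1 data set gives the energies, at B3LYP-D3/TZVP; ours, on the set's geometries, are the bond orders and charges, at B3LYP-D3(BJ)/def2-SVP; the set assigned the saddle point to this reaction with a trained classifier, and it reports no path followed from it at a DFT level.
The data set lists this step in the opposite direction: the side told here as the reactant is the one that it lists as the product, and the barrier told here is counted from the data set's own energies of the saddle point and of that side.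

B: Begin with the drawing. Which bonds change?

A: In the reactant the carbamoyl carbon C9 is bonded to N2. In the product it is bonded to C3, the carbon with the two methyl groups. So C9-N2 breaks and C3-C9 forms. C3-C4 drops to a single bond, and C4-N2 rises to a double bond.

B: Then N2, C4, C3 and C9 are the reacting atoms. What shape does that give?

A: A ring of four atoms at the transition state, with C9 between N2 and C3.

B: What would somebody say about the barrier from the structures alone?

A: The forecaster reasoned that a ring this small would give poor orbital overlap and should cost energy. It thought that the amino groups would make C3 a nucleophilic carbon toward the carbonyl carbon. The forecaster argued that such a push-pull character should stabilise the transition state and should pull the barrier down. The forecaster judged that a quaternary centre at C3 and a loss of conjugation at N2 would count against the step.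

B: And the calculation?

A: It gives a 67.8 kcal/mol barrier in electronic energy at B3LYP-D3/TZVP in the gas phase (above the reactant as the data set optimised it on its own). On the barrier: the blind forecast of 37.0 kcal/mol for the barrier in electronic energy at B3LYP-D3/TZVP in the gas phase (above the reactant as the data set optimised it on its own) was 30.8 kcal/mol too low.

B: How do the two sides stand to each other?

A: The calculation gives a reaction energy in electronic energy at B3LYP-D3/TZVP in the gas phase (between the molecules of the two sides, each as the data set optimised it on its own) that comes to -0.6 kcal/mol. For the way back it gives a 68.4 kcal/mol reverse barrier in electronic energy at B3LYP-D3/TZVP in the gas phase (above the product as the data set optimised it on its own).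

B: Now the geometry. Where would one put C9 at the saddle point?

A: The forecaster pictured the migrating carbon about equally placed between its two partners. It reasoned that the nitrogen would let go reluctantly, while the carbon should approach from a distance. The breaking bond was expected to be somewhat the shorter of the two.

B: What does the saddle point show?

A: The calculation places C9-N2 at 2.10 Å and C3-C9 at 2.29 Å at the transition state. On the breaking bond: the forecast of 1.95 Å for C9-N2 was 0.15 Å too short, which counts as a hit. On the forming bond: the forecast of 2.05 Å for C3-C9 was 0.24 Å too short.

B: Distances are one thing. How far has each bond changed? And say what you count by.

A: On the scheme: the charges are IAO charges and the bond orders are of Wiberg's kind, in the IAO basis, at B3LYP-D3(BJ)/def2-SVP on the data set's geometries. The calculation gives a C9-N2 bond order of 0.30 at the transition state and a C3-C9 bond order of 0.22. As shares: C9-N2 stands at 73% of its change in bond order, and C3-C9 stands at 24% of its change in bond order.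

B: Which of the two stands further, then?

A: At the transition state, C9-N2 is further along than C3-C9.

B: And the two bonds of the backbone?

A: The calculation finds a C3-C4 bond order of 1.27 at the transition state and a C4-N2 bond order of 1.12.

B: The push-pull idea was about charge. What do the three atoms carry?

A: The calculation assigns a charge of 0.47 e on C9, a charge of -0.10 e on C3 and a charge of -0.38 e on N2.

B: That leaves the second question, the position of the saddle point.

A: On the average: the two forming and breaking bonds have made 48% of their change in bond order on average. By that count, the saddle point is central.

Answer: a barrier of 67.8 kcal/mol in electronic energy at B3LYP-D3/TZVP in the gas phase (above the reactant as the data set optimised it on its own); a central transition state.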